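At the reactant end of the path, before any bond has started to change, the molecule is a closed ring, `C[Si](C)(C)C[C:3]1=[CH:2][CH2:9][N:5]=[N:4][C@H:8]1C`. The whole step reads `C[Si](C)(C)C[C:3]1=[CH:2][CH2:9][N:5]=[N:4][C@H:8]1C>>C[Si](C)(C)C/[C:3](=[CH:8]/C)[CH:2]=[CH2:9].[N:4]#[N:5]`. The step drawn here, read from left to right, is a retro-Diels-Alder loss of dinitrogen from a 3,6-dihydropyridazine to a diene.

What is the ring built from? The reactant is a six-membered ring. Start at the two nitrogens: N4 and N5 are joined by a double bond. N5 is bonded to C9, a ring methylene carbon. C9 is bonded to C2, which carries one hydrogen, and C2 is joined by a double bond to C3. C3 is bonded to C8, and C8 closes the ring through its bond to N4. Of the ring bonds, two are double, one between the nitrogens and one between carbons, and the other four are single.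

What stands on the reacting atoms? C8 bears a methyl group and one hydrogen, and it is drawn as a stereocentre. C3 carries no hydrogen; it bears a trimethylsilylmethyl group, a methylene carbon outside the ring whose silicon holds three methyl groups. C2 has its one hydrogen and C9 its two, with no further group on either. N4 and N5 carry neither hydrogen nor substituent. The two carbons bonded to nitrogen thus differ as drawn: C8 is substituted by methyl, and C9 is a bare methylene carbon. The silicon group stands next to C8, on the neighbouring atom C3.

Which bonds break? C8-N4 breaks and C9-N5 breaks. That is two bonds, one on each side of the nitrogen pair. No bond forms between atoms that were unbonded in the reactant. N4 and N5 leave as one molecule, dinitrogen, `N#N`, and the link between them ends as a triple bond.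

What becomes of the four carbons left behind? They stay joined as an open chain running C8, C3, C2, C9. C8-C3 rises to a double bond. C2-C9 rises to a double bond. C3-C2 drops to a single bond. The chain is now the diene `[CH2:9]=[CH:2]/[C:3](=[CH:8]\C)C[Si](C)(C)C`. Its methyl group stands on the end carbon C8, its other end C9 is a methylene carbon, and the trimethylsilylmethyl group stands on the inner carbon C3.

Energies are electronic, at B3LYP-D3(BJ)/def2-SVP in the gas phase, counted from the minimum at the reactant end of the path; how far a bond has come means the share made of its change in Wiberg bond order between the path's two ends. The barrier comes to 13.0 kcal/mol, the reaction energy to -29.8 kcal/mol. The saddle point in numbers: C8-N4 1.86 Å (bond order 0.56) and C9-N5 1.87 Å (bond order 0.56).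

The 274 steps of its class, computed alike, have a median of 38% for how far the two breaking bonds have come at the saddle point, and eight of ten lie between 35% and 41%; here it is 41% on the mean: this step lies at the upper edge of that span, within a point of its end. Up to a reaction energy of -31.5 kcal/mol, their median, these steps make up the more downhill half, with saddle points at a median of 38%; the other half at 39%: within a point of each other: in this class the two halves do not part; this step is of the less downhill half. Taken class by class, 87 classes computed alike: the classes' saddle points lie at a median of 27% in the third with the most downhill median reaction energies (-107.9 kcal/mol to -31.5 kcal/mol), 39% in the middle third, 51% in the third at the uphill end (-9.5 kcal/mol to +39.7 kcal/mol); this step's class, at -31.5 kcal/mol, belongs to the first third; for related steps textbooks know this direction, the more downhill the earlier the saddle point, as the Hammond postulate. Eight of ten or more of the steps of this step's class keep within 3 points of its median; allow for as much on a next step of the class.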